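As drawn in `C[C:4]1(C)[O:1][CH:8]=[C:3]1Cl>>C[C:4](C)=[C:3](Cl)[CH:8]=[O:1]`, two methyl groups sit on C4, a chlorine sits on the neighbouring C3, and C8 carries one hydrogen. The reactant is a neutral four-membered ring of one oxygen and three carbons. Within that ring, O1 joins C4 to C8, a carbon-carbon double bond links C8 with C3, and C3 is singly bonded to C4. C4 is a saturated ring carbon with no hydrogen on it. The reaction opens the ring at a single place: O1-C4 breaks. C8-C3 drops to a single bond in the same step, O1-C8 rises to a double bond, and C3-C4 rises to a double bond. The product is an open-chain aldehyde, with C8 as its carbonyl carbon and O1 as its carbonyl oxygen.

We have computed 58 reactions of this reaction's class ourselves and counted them into a card (a summary in numbers, counted over reactions of one class); as drawn, each of them is a four-electron ring opening of a 2H-oxete; without exception they start from 2H-oxete, 3-methyl-2H-oxete, or a 2,2-dimethyl-2H-oxete with a group at position 3. All energies here are electronic, at ωB97M-V/def2-TZVP//B3LYP-D3(BJ)/def2-SVP in the gas phase, and a barrier is measured from the minimum at the reactant end of the path. From 25.6 kcal/mol to 30.1 kcal/mol run the middle eight tenths of the card's barriers; the median of all is 27.9 kcal/mol. The card checks itself: one member is left out and estimated by the median of the rest, and so each in turn; the mean miss is 1.4 kcal/mol, and for 76% of the members the estimate comes within two kcal/mol. This reaction's own estimate, made without it, is 27.9 kcal/mol. Computed, this reaction's barrier comes to 28.5 kcal/mol. Against the card's middle eight tenths this barrier lies inside the span. The estimate came out 0.6 kcal/mol too low, a miss smaller than the card's mean error of 1.4 kcal/mol. At the saddle point, in eight of ten of the card's reactions O1-C4 measures between 2.06 Å and 2.12 Å; the card's estimate is 2.09 Å, the calculated length 2.07 Å.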